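`Cl[C:5]([CH:1]=[CH2:7])=[CH2:3].C/[N:9]=[CH:4]/C1OCCO1`

What does exchanging the group on C4 of the imine do to the barrier and to the transition state when the imine adds across the chlorinated diene?

The single change is the group on C4, a 1,3-dioxolan-2-yl ring in one member and an ethyl group in the other; the diene and the methyl group on N9 stay as they are. The two reactions as drawn are `Cl[C:5]([CH:1]=[CH2:7])=[CH2:3].C/[N:9]=[CH:4]/C1OCCO1>>C[N:9]1[CH2:7][CH:1]=[C:5](Cl)[CH2:3][C@H:4]1C1OCCO1` and `Cl[C:5]([CH:1]=[CH2:7])=[CH2:3].CC/[CH:4]=[N:9]/C>>CC[C@@H:4]1[CH2:3][C:5](Cl)=[CH:1][CH2:7][N:9]1C`. In both, C3-C4 forms at one end of the diene and C7-N9 at the other, so a ring of six atoms closes. C4-N9 drops to a single bond, C3-C5 and C1-C7 drop to single bonds, and C5-C1 rises to a double bond. The varied group sits directly on C4, an atom that gains a bond, and N9, the atom next to it, gains the other new bond. Two questions are open. How high is the barrier with each group? And what does the transition state look like at each new bond?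

For the energies, unless something else is named, barriers are counted from the separated molecules and given in electronic energy, in the gas phase, at ωB97M-V/def2-TZVP//B3LYP-D3(BJ)/def2-SVP. In the calculation, from the 1,3-dioxolan-2-yl member to the ethyl member the barrier in electronic energy above the separated molecules at ωB97M-V/def2-TZVP//B3LYP-D3(BJ)/def2-SVP in the gas phase goes up by 2.7 kcal/mol, from 20.3 kcal/mol to 23.0 kcal/mol.

Take the bond at the varied atom, C3-C4, and look at its length. C3-C4 at the transition state of the ethyl member, 2.50 Å, is longer than that bond at the transition state of the 1,3-dioxolan-2-yl member, 2.30 Å. The other new bond, C7-N9, is the next one to look at. C7-N9 at the transition state of the 1,3-dioxolan-2-yl member, 2.03 Å, is longer than that bond at the transition state of the ethyl member, 1.91 Å.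

How far have the two new bonds come? Bond orders are Wiberg bond orders in the IAO basis, at B3LYP-D3(BJ)/def2-SVP. The mean share of their change in bond order that the two forming bonds have made at the transition state of the 1,3-dioxolan-2-yl member, 38%, and that at the transition state of the ethyl member, 37%, are about the same. Which bond stands further along in the ethyl member? At the transition state of the ethyl member, C3-C4 is less advanced than C7-N9. How evenly do the two bonds change? The synchronicity at the transition state of the ethyl member, 0.68, is smaller than that at the transition state of the 1,3-dioxolan-2-yl member, 0.88. And where on the path does the saddle point stand? The transition state is early in both members.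

Each step ends in a ring of six atoms, `C[N:9]1[CH2:7][CH:1]=[C:5](Cl)[CH2:3][C@H:4]1C1OCCO1` and `CC[C@@H:4]1[CH2:3][C:5](Cl)=[CH:1][CH2:7][N:9]1C`, with C5-C1 as its double bond. For these end points, the reaction energy in electronic energy between the separate, relaxed molecules of the two sides at ωB97M-V/def2-TZVP//B3LYP-D3(BJ)/def2-SVP in the gas phase for the ethyl member, -33.8 kcal/mol, is higher than that for the 1,3-dioxolan-2-yl member, -37.0 kcal/mol.

Does the C3-C4 distance at the transition state go along with the barrier here?

In this pair the lower barrier in electronic energy above the separated molecules at ωB97M-V/def2-TZVP//B3LYP-D3(BJ)/def2-SVP in the gas phase goes with the shorter C3-C4 distance at the transition state.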